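Two bonds have to be broken in `CS[C:5]1=[CH:7][C@@H:10]2[C:1](=O)[O:4][C@H:8]1[CH:9]=[C:3]2c1ccccc1>>O=[C:1]=[O:4].CS[c:5]1[cH:8][cH:9][c:3](-c2ccccc2)[cH:10][cH:7]1`: C10-C1 and C8-O4. As drawn, from left to right, this step is a retro-Diels-Alder loss of carbon dioxide from the bicyclic adduct of a 2-pyrone and an alkyne.

The reactant is a bicyclic lactone. C10 and C8 are its two bridgeheads, and each carries one hydrogen. Three bridges link them: C7 and C5, joined by a double bond; C3 and C9, joined by a double bond; and the lactone unit, in which the carbonyl carbon C1 is bound to the ring oxygen O4. C10 is bonded to C7, C1 and C3, and C8 is bonded to C5, O4 and C9. A methylthio group sits on C5, a phenyl group sits on C3, and C7 and C9 each carry one hydrogen.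

The product side holds two separate molecules. One is carbon dioxide, `O=[C:1]=[O:4]`, made up of C1, O4 and the carbonyl oxygen of C1. The other, `CS[c:5]1[cH:8][cH:9][c:3](-c2ccccc2)[cH:10][cH:7]1`, is a biphenyl whose substituted benzene ring consists of C5, C8, C9, C3, C10 and C7, with the phenyl group on C3 para to the methylthio group on C5.

The drawing forms no bond between atoms that were apart in the reactant. O4-C1 rises to a double bond. C10-C3, C10-C7, C9-C8 and C8-C5, drawn single in the reactant, gain double-bond character in the benzene ring. C7-C5 and C3-C9, drawn double in the reactant, are ring bonds of that benzene ring in the product.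

The comparison is of electronic energies in the gas phase; reaction energies are differences between the separate, relaxed molecules of the two sides; only the level of the energy changes: the geometries are those of B3LYP-D3(BJ)/def2-SVP. From M06-2X/def2-TZVP to ωB97M-V/def2-TZVP this step's reaction energy goes from -44.7 kcal/mol to -41.7 kcal/mol; the shift is +3.0 kcal/mol. For this class (367 counted steps), the median shift is +2.7 kcal/mol, with eight of ten between +2.4 kcal/mol and +3.2 kcal/mol; this step, one of those counted, lies inside that span. On a further step of the class, the reaction energy at ωB97M-V/def2-TZVP is estimated as the one at M06-2X/def2-TZVP plus 2.7 kcal/mol, usually to within 0.5 kcal/mol, that span's farthest reach from its median; the margin tells how well the one level can stand in for the other in this class, not how accurate either is. On this step: -44.7 kcal/mol plus 2.7 kcal/mol gives -42.0 kcal/mol, against -41.7 kcal/mol at ωB97M-V/def2-TZVP; the difference, 0.3 kcal/mol, is inside the margin.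

How often such an estimate holds was counted on some computed cases of the class; for further cases it may hold less often.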